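`COC(OC)[C@@H:9]1[C:1](=O)[CH:7]=[C:8]1C(F)(F)F`

What happens to this four-membered ring, and how high is the climb on the way?

Start with what the drawing gives you. The ring has four carbon atoms. Going round it, you meet C1, C7, C8 and C9. C1 is the carbonyl carbon, and C9 next to it carries a hydrogen and the dimethoxymethyl group. C8 carries the trifluoromethyl group, C7 carries a hydrogen, and C7 and C8 share the double bond of the ring. Here is the step as drawn: `COC(OC)[C@@H:9]1[C:1](=O)[CH:7]=[C:8]1C(F)(F)F>>COC(OC)/[CH:9]=[C:8](\C(F)(F)F)[CH:7]=[C:1]=O`. As drawn, from left to right, this step is an electrocyclic ring opening of a cyclobutenone to a vinylketene.

Now compare the two sides. C1-C9 breaks, C8-C9 rises to a double bond, C7-C8 drops to a single bond, and C1-C7 rises to a double bond. On the right, C1 has double bonds to oxygen and to C7, and the ring is gone.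

What could one say from the structures alone? The forecaster reasoned that the four-membered ring itself would supply the main driving force. The dimethoxymethyl carbon on C9 was expected to turn outward and should ease the climb slightly. The forecaster reasoned that the path would run in one stage, with one saddle and no intermediate. The transition state was expected to sit roughly midway, since the opened molecule should be not enormously more stable than the ring.

Now for the calculation. Unless something else is named, an energy here is an electronic energy at B3LYP-D3(BJ)/def2-SVP in the gas phase, and a barrier is counted from the minimum at the reactant end of the path. By bond order is meant the Wiberg bond order in the IAO basis, by charge the IAO charge. Keep your eye on C1-C9 as you walk along the path: at 3% of the stretch of the path in which the bonds change the electronic energy at B3LYP-D3(BJ)/def2-SVP in the gas phase is 11.9 kcal/mol above the minimum at the reactant end of the path, with C1-C9 at 1.66 Å (bond order 0.85).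

Where does the transition state lie? The transition state comes at 56% of the stretch of the path in which the bonds change.

How far has C1-C9 gone by comparison? C1-C9 reaches half of its change at 52% of that stretch.

The calculation gives a 25.0 kcal/mol barrier in electronic energy above the minimum at the reactant end of the path at B3LYP-D3(BJ)/def2-SVP in the gas phase. Beside it stands a 27.4 kcal/mol barrier in electronic energy above the minimum at the reactant end of the path at ωB97M-V/def2-TZVP//B3LYP-D3(BJ)/def2-SVP in the gas phase. On the height of that climb, the blind forecast of 29.0 kcal/mol for the barrier in electronic energy above the minimum at the reactant end of the path at B3LYP-D3(BJ)/def2-SVP in the gas phase lies 4.0 kcal/mol over the calculated value. The blind forecast that the transition state would be central holds: judged by how far the bond changes have come, the transition state is central. As for the shape of the path, the forecast that the path would run in one stage holds: the path has a single stage.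

Return now to C1-C9: at 99% of the stretch of the path in which the bonds change the electronic energy at B3LYP-D3(BJ)/def2-SVP in the gas phase is 13.4 kcal/mol above the minimum at the reactant end of the path, with C1-C9 at 2.49 Å (bond order 0.10). At 99% of that stretch the path is not yet at its end: the energy there lies 13.1 kcal/mol above the minimum at the product end of the path. Last comes a reaction energy in electronic energy between the minima at the two ends of the path at B3LYP-D3(BJ)/def2-SVP in the gas phase that comes to 0.3 kcal/mol.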